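The quinone `COC(=O)[C:3]1=[CH:1]C(=O)C=CC1=O` carries its ester group on C3. C3 also bears a ring carbonyl and is joined by a double bond to C1, and C1 carries a hydrogen and stands next to the other ring carbonyl. The same ring, labelled for its second double bond, is `COC(=O)C1=CC(=O)[CH:5]=[CH:6]C1=O`: C5 and C6 each carry a hydrogen, and each stands next to a ring carbonyl. The partner is the nitrile oxide `[CH:8]#[N+:4][O-:2]`, with C8 at one end, N4 in the middle and O2 at the other end. Addition across either double bond closes a five-membered ring, and each path forms two bonds. Each double bond can take the dipole in two orientations, which gives four paths.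

Path 2 is drawn as `[CH:8]#[N+:4][O-:2].COC(=O)[C:3]1=[CH:1]C(=O)C=CC1=O>>COC(=O)[C@:3]12C(=O)C=CC(=O)[C@H:1]1[CH:8]=[N:4][O:2]2`: C8-C1 and O2-C3 form. Path 1 uses the same double bond in the opposite orientation: C8-C3 and O2-C1 form. In both, C1-C3 drops to a single bond, the C8-N4 triple bond drops to a double bond, and C3 ends up bonded to four carbon or oxygen atoms. Paths 4 and 3 use the other double bond. Path 4 forms C8-C6 and O2-C5, and path 3 forms C8-C5 and O2-C6. In these two, C5-C6 drops to a single bond, C8-N4 again drops to a double bond, and the ester-bearing double bond stays as drawn.

The forecaster reasoned that the ester group would be a real obstacle to any new bond at C3. It reasoned that the unsubstituted C5-C6 bond would be open to attack, and it expected that both paths there would lie lowest. The forecaster reasoned that C8 bonding to C5 would keep the carbon end away from the carbonyl next to the ester-bearing carbon, and it expected that path 3 would lie slightly below path 4. The forecaster judged that the small oxygen end would tolerate C3 better than the carbon end, and it expected that path 2 would lie below path 1. The forecaster expected that path 1 would be the highest of the four.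

Energies are given in electronic energy at ωB97M-V/def2-TZVP//B3LYP-D3(BJ)/def2-SVP in the gas phase and a barrier is counted from the separated molecules, unless something else is named. Concerning the ordering of the barriers, the blind forecast that the barriers would rise in the order path 3, path 4, path 2 and path 1 does not hold: in rising order of the barrier in electronic energy above the separated molecules at ωB97M-V/def2-TZVP//B3LYP-D3(BJ)/def2-SVP in the gas phase: path 2, 9.0 kcal/mol; path 1, 10.2 kcal/mol, and path 4, 10.4 kcal/mol, and path 3, 10.6 kcal/mol, about the same. The four paths span a range of 1.6 kcal/mol between the lowest and the highest value of the barrier in electronic energy above the separated molecules at ωB97M-V/def2-TZVP//B3LYP-D3(BJ)/def2-SVP in the gas phase in the series. For the pair on the ester-bearing double bond, the barrier in electronic energy above the separated molecules at ωB97M-V/def2-TZVP//B3LYP-D3(BJ)/def2-SVP in the gas phase of path 2 lies 1.2 kcal/mol below that of path 1. With that gap, path 2 is favoured over path 1, of the paths computed.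

What do the four transition states look like? By bond order is meant the Wiberg bond order in the IAO basis, by charge the IAO charge, at B3LYP-D3(BJ)/def2-SVP. The transition state is early in all four paths. Path 2 comes to C8-C1 at 2.08 Å and O2-C3 at 2.41 Å at the transition state of path 2. At the transition state of path 2, O2-C3 is less advanced than C8-C1. On its two reacting ring carbons, path 2 carries -0.15 e on C1 at the transition state of path 2 and -0.07 e on C3. Path 1 comes to C8-C3 at 2.15 Å and O2-C1 at 2.25 Å at the transition state of path 1. Its two ring carbons carry -0.11 e on C3 and -0.11 e on C1. On the second double bond, path 4 shows C8-C6 at 2.13 Å and O2-C5 at 2.34 Å at the transition state of path 4, with -0.18 e on C6 and -0.14 e on C5 on the ring carbons. Path 3 shows C8-C5 at 2.14 Å and O2-C6 at 2.33 Å at the transition state of path 3, with -0.18 e on C5 and -0.14 e on C6 on the ring carbons.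

Beyond the saddle points come the adducts. Path 2 ends at `COC(=O)[C@@]12ON=C[C@@H]1C(=O)C=CC2=O`, with a reaction energy on path 2 of -43.0 kcal/mol in electronic energy between the separate, relaxed molecules of the two sides at ωB97M-V/def2-TZVP//B3LYP-D3(BJ)/def2-SVP in the gas phase. Path 1 ends at `COC(=O)[C@@]12C=NO[C@@H]1C(=O)C=CC2=O`, with a reaction energy on path 1 of -42.2 kcal/mol in electronic energy between the separate, relaxed molecules of the two sides at ωB97M-V/def2-TZVP//B3LYP-D3(BJ)/def2-SVP in the gas phase. Path 4 ends at `COC(=O)C1=CC(=O)[C@@H]2ON=C[C@@H]2C1=O`, with a reaction energy on path 4 of -41.3 kcal/mol in electronic energy between the separate, relaxed molecules of the two sides at ωB97M-V/def2-TZVP//B3LYP-D3(BJ)/def2-SVP in the gas phase. Path 3 ends at `COC(=O)C1=CC(=O)[C@@H]2C=NO[C@@H]2C1=O`, with a reaction energy on path 3 of -41.8 kcal/mol in electronic energy between the separate, relaxed molecules of the two sides at ωB97M-V/def2-TZVP//B3LYP-D3(BJ)/def2-SVP in the gas phase.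

The geometry's own functional can be read beside these energies. Path 2 also shows a barrier on path 2 of 3.9 kcal/mol in electronic energy above the separated molecules at B3LYP-D3(BJ)/def2-SVP in the gas phase. Path 1 also shows a barrier on path 1 of 5.8 kcal/mol in electronic energy above the separated molecules at B3LYP-D3(BJ)/def2-SVP in the gas phase.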